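The groups on or next to the reacting atoms in this case are a methoxymethyl group and a pentafluorophenyl group, in the reaction as drawn: `COC[CH:1]=[CH2:7].Fc1c(F)c(F)c([C:6](=[O:2])[O:5][OH:10])c(F)c1F>>COC[C@H:1]1[CH2:7][O:10]1.Fc1c(F)c(F)c([C:6]([OH:2])=[O:5])c(F)c1F`. The methoxymethyl group stands on C1, the substituted carbon of the alkene, which also carries one hydrogen. Its partner in the double bond, C7, is a methylene end with two hydrogens and no substituent. In the second molecule the pentafluorophenyl group stands on C6, a carbonyl carbon. C6 bears the doubly bonded O2 and the singly bonded O5. The second molecule is a peroxy acid: its chain runs from C6 through O5 and O10 to H10.

Now the right-hand side of the drawing. O10 stands between C1 and C7 and has no bond left to O5 or to H10. C7-O10 forms, C1-O10 forms, and C7-C1 drops to a single bond. The alkene has become an epoxide, a three-membered ring of two carbons and one oxygen. O10-O5 breaks, and the oxygen atom has passed from one molecule to the other. H10 has a new place as well: O10-H10 breaks, and in the acid on the right the former H10 stands on O2, so H10-O2 forms. The carbonyl group has changed its oxygen: C6-O2 drops to a single bond and O5-C6 rises to a double bond. O5, a peroxide oxygen on the left, is the carbonyl oxygen on the right. Three bonds form and two break in this one step. The methoxymethyl group and the pentafluorophenyl group keep all their own bonds. How high is the barrier to this oxygen transfer?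

Each number in a solvent rests on single points at the gas-phase geometries, in electronic energy at B3LYP-D3(BJ)/def2-SVP, and is set against the gas phase; the barrier is counted from the complex of the two partners; up to 0.5 kcal/mol counts as about the same. The calculation finds a barrier of 15.5 kcal/mol in the gas phase. In the conductor-like model acetonitrile lowers the barrier by 2.7 kcal/mol and toluene lowers it by 1.4 kcal/mol. In SMD acetonitrile lowers the barrier by 1.9 kcal/mol and toluene lowers it by 0.9 kcal/mol. The two continuum models part most for acetonitrile: SMD gives a barrier 0.8 kcal/mol higher than the conductor-like model. By charge is meant the IAO charge. The named atoms are the alkene carbons C1 and C7, the peroxide oxygens O5 and O10, the carbonyl carbon C6 with its oxygen O2, and the hydrogen H10: C7-O10 forms, C1-O10 forms, H10-O2 forms, O10-H10 breaks, O10-O5 breaks, C7-C1 drops to a single bond, C6-O2 drops to a single bond, and O5-C6 rises to a double bond. Signs aside, the named atoms bear about as much charge at the transition state as at the reactant end of the path. Of every 100 steps computed alike whose named atoms bear about as much charge, signs aside, at the transition state, acetonitrile in the conductor-like model lowers the barrier in 46, leaves it about the same in 36 and raises it in 18: this step is one of the 46 with the lower barrier; in SMD acetonitrile lowers this step's barrier.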